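Which bonds have to be made and broken in `O=[C:5]1[CH2:8][C@H:2](C2CCC2)[CH2:9]1>>O=[C:5]=[CH2:8].C1CC([CH:2]=[CH2:9])C1`?

The step drawn here, read from left to right, is a [2+2] cycloreversion of a cyclobutanone to a ketene and an alkene.

Two bonds break, C8-C2 and C9-C5. No new bond joins atoms that were apart in the reactant. The two other bonds that change are already there: C8-C5 rises to a double bond, and C2-C9 rises to a double bond.

Where do these four bonds lie in the reactant? The molecule `O=[C:5]1[CH2:8][CH:2](C2CCC2)[CH2:9]1` has a ring of four carbon atoms: C5 is bonded to C8, C8 to C2, C2 to C9, and C9 back to C5. All four bonds of this ring are bonds that change.

What sits at each ring atom? C5 is the carbonyl carbon; it bears a doubly bonded oxygen and no hydrogen. C8 and C9 are methylene carbons, each with two hydrogens. C2 bears one hydrogen and a cyclobutyl group, a second ring of four carbon atoms. None of the bonds of that second ring is among those that change.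

How does the ring divide? The two bonds that break share no atom, so the ring parts into two units of two carbons each: C5 with C8, and C2 with C9.

What does each reacting atom bear in the products? In the ketene `[CH2:8]=[C:5]=O`, C5 bears the oxygen and C8 its two hydrogens. In the alkene `[CH2:9]=[CH:2]C1CCC1`, C2 bears the cyclobutyl group and one hydrogen, and C9 its two hydrogens.

Both barriers count from the reactant at its lowest located minimum, at B3LYP-D3(BJ)/def2-SVP in the gas phase, with geometries and harmonic frequencies of that level; in this class one molecule passes through the saddle point. Zero-point energy is what a molecule's vibrations keep at absolute zero; a barrier takes in its change from starting point to saddle point. A correction of -2.0 kcal/mol leads from 46.0 kcal/mol in electronic energy to 44.0 kcal/mol with zero-point energy. 44 reactions counted for the class: a median correction of -2.2 kcal/mol, four in five between -2.6 kcal/mol and -2.0 kcal/mol. A margin of 0.4 kcal/mol around the electronic barrier less 2.2 kcal/mol took in at least four in five of these reactions: keep it for a further reaction. What the median correction gives here, 43.8 kcal/mol, misses the computed 44.0 kcal/mol by 0.2 kcal/mol: inside the margin.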